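Student: Which bonds have to be made and broken in `CN1[CH2:4][CH:9]=[C:1](Oc2ccccc2)[CH2:7]1>>Cn1[cH:4][cH:9][c:1](Oc2ccccc2)[cH:7]1.[H][H]`, and how do the two sides of this step compare in the calculation?

Tutor: H4-H7 has to be made, and H4-C4 and C7-H7 have to be broken: one bond forms and two break. As drawn, from left to right, this step is a loss of dihydrogen from a five-membered ring (a 1,4-elimination across the ring). On the left stands one molecule, `CN1[CH2:4][CH:9]=[C:1](Oc2ccccc2)[CH2:7]1`, a five-membered ring of four carbons and one nitrogen, with a methyl group on the nitrogen, a phenoxy group on C1 and one ring double bond, between C9 and C1. On the right stand two molecules: `Cn1[cH:4][cH:9][c:1](Oc2ccccc2)[cH:7]1`, a pyrrole, and dihydrogen, `[H][H]`. The two atoms of the dihydrogen start on different carbons, H4 on C4 and H7 on C7. C4 and C7 are the ring's two methylene carbons, one on each side of the nitrogen, and on the right each is a ring carbon with one hydrogen. The phenoxy-bearing C1 is bonded directly to C7, and C9, bonded directly to C4, carries a hydrogen. In the alternating-bond drawing of the pyrrole, C4-C9 rises to a double bond, C1-C7 rises to a double bond, and C9-C1 drops to a single bond.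

The geometries, the harmonic frequencies and the energies all come from one level, B3LYP-D3(BJ)/def2-SVP in the gas phase; the two reaction energies told here are taken between the separate, relaxed molecules of the two sides, as the product side's energy less the reactant side's; in this class one molecule becomes two. This step's reaction energy: 7.3 kcal/mol in electronic energy, -0.5 kcal/mol with zero-point energy; the correction is -7.8 kcal/mol. The correction is a change in zero-point energy, the energy that every vibration keeps even at absolute zero: where one molecule splits, some of its vibrations turn into translation and rotation of the two parts, which takes from the product side's zero-point energy. For the 8,144 computed steps of whatever class in which one molecule becomes two, the largest with 24 non-hydrogen atoms, the corrections centre on a median of -3.8 kcal/mol, with four in five between -5.0 kcal/mol and -2.4 kcal/mol; a step of an unknown class can go by this: take 3.8 kcal/mol off its electronic reaction energy, give or take 1.4 kcal/mol. In this class by itself 210 steps are counted: a median correction of -7.7 kcal/mol, with four in five from -8.9 kcal/mol to -7.6 kcal/mol; this step lies inside that range. On a further step of the class the estimate of the reaction energy with zero-point energy is its electronic reaction energy less 7.7 kcal/mol, give or take 1.2 kcal/mol (how far that range reaches from its median); what the margin covers is the correction's spread, not the error of a reaction energy. On this step the coarser rule gives 3.5 kcal/mol against -0.5 kcal/mol computed: 4.0 kcal/mol apart, outside the coarser rule's margin of 1.4 kcal/mol. Worked with the class's median, 7.3 kcal/mol less 7.7 kcal/mol comes to -0.4 kcal/mol, 0.1 kcal/mol from the computed -0.5 kcal/mol, inside the class's margin of 1.2 kcal/mol; on this step the class's rule is the closer of the two.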